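Look at this step as it is drawn, and start at the two ends of the chain: `C1CC([C:5](/[CH:1]=[CH:7]\[CH:10]=[CH:6]/[CH:11]=[CH2:2])=[CH2:9])C1>>C1CC(/[C:5]2=[CH:1]/[CH:7]=[CH:10]\[CH:6]=[CH:11]/[CH2:2][CH2:9]2)C1`. C5 carries the cyclobutyl ring and is double-bonded to the methylene end C9. C2 is the other methylene end, and its neighbour C11 bears one hydrogen and the rest of the chain. What must happen? C2-C9 forms, a new bond between the two methylene ends. C5-C9 drops to a single bond, and C1-C5 rises to a double bond. Along the chain, C7-C1 drops to a single bond, C10-C7 rises to a double bond, C6-C10 drops to a single bond, C11-C6 rises to a double bond, and C2-C11 drops to a single bond. The drawn product is an eight-membered ring that still carries the cyclobutyl group.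

What stays open? How high is the barrier, and counted from where? Does the number stay put when the level changes?

As drawn, from left to right, this step is an 8 pi electrocyclic ring closure of an octatetraene. The barrier is counted from the lowest conformer of the tetraene; the reactant end of the computed path is a coiled form of the chain that lies above that conformer, so a height counted from that end is smaller and is not the barrier of the reaction.

Now for the energies: the level is ωB97M-V/def2-TZVP//B3LYP-D3(BJ)/def2-SVP in the gas phase, the energies are given in electronic energy and a barrier is counted from the reactant at its lowest located minimum, unless something else is named. How high, then? The tetraene faces a barrier of 15.0 kcal/mol at ωB97M-V/def2-TZVP//B3LYP-D3(BJ)/def2-SVP in the gas phase, in electronic energy, above the reactant at its lowest located minimum.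

Which other starting point do you meet? The minimum at the reactant end of the path is one of its own. From there, the calculation gives a barrier of 5.2 kcal/mol at ωB97M-V/def2-TZVP//B3LYP-D3(BJ)/def2-SVP in the gas phase, in electronic energy, above the minimum at the reactant end of the path.

Now hold the geometries fixed and change the level. What becomes of the height of the saddle point? With the saddle point and the minima on both sides kept as optimised at B3LYP-D3(BJ)/def2-SVP, the barrier in electronic energy above the reactant at its lowest located minimum in the gas phase comes to 9.8 kcal/mol at B3LYP-D3(BJ)/def2-SVP, 13.6 kcal/mol at M06-2X/6-311+G(d,p), 14.3 kcal/mol at M06-2X/def2-TZVP and 15.0 kcal/mol at ωB97M-V/def2-TZVP.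

Set two of these against the level of the geometry. Set against B3LYP-D3(BJ)/def2-SVP, M06-2X/6-311+G(d,p)//B3LYP-D3(BJ)/def2-SVP raises the barrier, counted from the reactant at its lowest located minimum, by 3.8 kcal/mol; both barriers are in electronic energy in the gas phase. Next, set against B3LYP-D3(BJ)/def2-SVP, M06-2X/def2-TZVP//B3LYP-D3(BJ)/def2-SVP raises the barrier, counted from the reactant at its lowest located minimum, by 4.5 kcal/mol; both barriers are in electronic energy in the gas phase.

Where does the step lead? It leads to the ring on the right of the drawing.

The step shows a -23.8 kcal/mol reaction energy at B3LYP-D3(BJ)/def2-SVP in the gas phase, in electronic energy, between the minima at the two ends of the path.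

It also shows a -26.6 kcal/mol reaction energy at ωB97M-V/def2-TZVP//B3LYP-D3(BJ)/def2-SVP in the gas phase, in electronic energy, between the minima at the two ends of the path.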